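Notes to self on the methyl shift in `C=C=CNOC`. Start with what is drawn. Labelled, the reactant is `C=[C:7]=[CH:1][NH:6][O:3][CH3:8]`. C7 is the central carbon of the allene, carrying a terminal methylene on one side and C1 on the other. C1 bears one hydrogen and is bonded to N6. N6 has its own hydrogen and is bonded to O3, and O3 carries the methyl carbon C8. The chain C7, C1, N6, O3, C8 is therefore continuous, with the methyl group at one end and the allene centre at the other.

The product is `C=[C:7](/[CH:1]=[NH+:6]\[O-:3])[CH3:8]`. The methyl carbon now sits on C7, so C8-C7 forms and C8-O3 breaks. N6-C1 rises to a double bond and C1-C7 drops to a single bond. N6 is drawn with a positive formal charge and O3 with a negative one. At the saddle point the reacting atoms form a ring of five atoms: C8, C7, C1, N6, O3.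

One convention comes before any energy: unless something else is named, an energy here is an electronic energy at B3LYP-D3(BJ)/def2-SVP in the gas phase, and a barrier is counted from the minimum at the reactant end of the path. The saddle point and the minima on both sides were optimised at B3LYP-D3(BJ)/def2-SVP; the other levels are single points on those geometries.

Questions to keep open. What does the dispersion term do to the barrier of this methyl transfer? What does going from the geometry's own level to each of the other levels do to it? How high is the barrier at each level?

Dispersion term: at B3LYP-D3(BJ)/def2-SVP, in electronic energy, the D3(BJ) dispersion term lowers the barrier, counted from the minimum at the reactant end of the path, by 1.4 kcal/mol.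

Next level: in electronic energy in the gas phase, the change from B3LYP-D3(BJ)/def2-SVP to M06-2X/def2-TZVP//B3LYP-D3(BJ)/def2-SVP raises the barrier, counted from the minimum at the reactant end of the path, by 8.2 kcal/mol.

Then the remaining one: in electronic energy in the gas phase, the change from B3LYP-D3(BJ)/def2-SVP to ωB97M-V/def2-TZVP//B3LYP-D3(BJ)/def2-SVP raises the barrier, counted from the minimum at the reactant end of the path, by 5.5 kcal/mol.

Now the barriers themselves. On the geometries optimised at B3LYP-D3(BJ)/def2-SVP, the saddle point's and those of the minima on both sides, the barrier in electronic energy above the minimum at the reactant end of the path in the gas phase comes to 47.2 kcal/mol at B3LYP-D3(BJ)/def2-SVP, 48.6 kcal/mol at B3LYP/def2-SVP, 55.4 kcal/mol at M06-2X/def2-TZVP and 52.7 kcal/mol at ωB97M-V/def2-TZVP.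

Reaction energies, same order of levels. The step from `C=C=CNOC` to `C=C(C)/C=[NH+]\[O-]` has a -33.7 kcal/mol reaction energy in electronic energy between the minima at the two ends of the path at B3LYP-D3(BJ)/def2-SVP in the gas phase. With the dispersion term left out, the calculation gives a -32.8 kcal/mol reaction energy in electronic energy between the minima at the two ends of the path at B3LYP/def2-SVP//B3LYP-D3(BJ)/def2-SVP in the gas phase. The next single points yield a -27.4 kcal/mol reaction energy in electronic energy between the minima at the two ends of the path at M06-2X/def2-TZVP//B3LYP-D3(BJ)/def2-SVP in the gas phase. The remaining level comes to a -28.8 kcal/mol reaction energy in electronic energy between the minima at the two ends of the path at ωB97M-V/def2-TZVP//B3LYP-D3(BJ)/def2-SVP in the gas phase.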